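From the drawn reaction `c1ccc([N+:7](=[CH2:5])[O-:9])cc1.C/[CH:6]=[CH:3]\[N+](=O)[O-]>>C[C@H:6]1[O:9][N:7](c2ccccc2)[CH2:5][C@H:3]1[N+](=O)[O-]` the forecaster mistakenly reasoned that C5 would be the nucleophilic end of the dipole and O9 its other end, whereas in a nitrone the nucleophilic end is the oxygen. As drawn, from left to right, this step is a 1,3-dipolar cycloaddition of a nitrone to an alkene. Partner A is `[CH2:5]=[N+:7]([O-:9])c1ccccc1`, which bears C5, N7 and O9, and partner B is `C/[CH:6]=[CH:3]\[N+](=O)[O-]`, which bears C3 and C6.

In partner A, N7 bears the phenyl ring, a formal positive charge and O9, which carries a formal negative charge. In partner B, C3 bears the nitro group and C6 bears a methyl group, and these two groups stand cis across the double bond. Two bonds form, C5-C3 and O9-C6. The drawn product is a ring of five atoms, running O9, N7, C5, C3, C6 and back to O9. As drawn, C5-N7 and C3-C6 are double bonds in the reactants, and each drops to a single bond in the ring.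

The forecaster mistakenly reasoned that the nitro group would make C3 the electron-poor carbon of the alkene, whereas the electron-poor carbon is the far one, C6. From these mistaken premises it judged that C5 would push toward C3 and that this push would drive the approach. It reasoned that the attack of O9 on C6 would lag as the ring closed. The passage should then be concerted but strongly asynchronous. The carbon-carbon bond should be far more advanced at the transition state than the carbon-oxygen bond. A tight carbon-carbon contact and a distinctly longer carbon-oxygen contact would go with that picture. For the barrier, the forecaster argued that the activated alkene would help the approach. It thought that an entropic penalty would work the other way. The forecaster assumed that counting from a preformed complex would pay part of that penalty in advance. The forecaster concluded that the transition state would be early on account of the uneven bonds and a favourable ring closure.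

The calculation follows one path from the complex to the ring. The saddle point on this path has the endo shape, and its reacting atoms form a ring of five atoms. The ring at the far end of the path has C5-C3 at 1.53 Å at the product end of the path and O9-C6 at 1.44 Å. How far apart do the reacting atoms stand at the saddle point? On the carbon side the optimised structure has C5-C3 at 2.25 Å at the transition state. The forecast of 2.20 Å for C5-C3 turned out 0.05 Å too short, which counts as a hit. On the oxygen side the same structure has O9-C6 at 2.02 Å. The forecast of 2.50 Å for O9-C6 turned out 0.48 Å too long.

And how much of each bond has changed at that point? Charges are IAO charges and bond orders are Wiberg bond orders in the IAO basis, at B3LYP-D3(BJ)/def2-SVP. The new bonds appear as C5-C3 with a bond order of 0.32 at the transition state and O9-C6 with a bond order of 0.38. The bonds of the two partners stand as C5-N7 with a bond order of 1.40, C3-C6 with a bond order of 1.42 and N7-O9 with a bond order of 1.19. C5-C3 has made 32% of its change in bond order, and O9-C6 has made 40% of its change in bond order. The two forming bonds have made 36% of their change in bond order on average, and the structure has a synchronicity of 0.89 at the transition state. The forecast that the carbon-carbon bond would be far ahead does not hold, and the passage is less asynchronous than forecast. The path has a single stage, and along the path O9-C6 and C5-C3 change together. As to the position of the saddle point on the path, the blind forecast that the transition state would be early holds: the transition state is early.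

What do the frontier orbitals of the two partners look like? Partner A has the HOMO of partner A at -6.2 eV at B3LYP-D3(BJ)/def2-SVP and the LUMO of partner A at -1.6 eV at B3LYP-D3(BJ)/def2-SVP. Partner B has the HOMO of partner B at -8.0 eV at B3LYP-D3(BJ)/def2-SVP and the LUMO of partner B at -2.5 eV at B3LYP-D3(BJ)/def2-SVP. The gap from the HOMO of partner A to the LUMO of partner B at B3LYP-D3(BJ)/def2-SVP, 3.7 eV, is smaller than the gap from the HOMO of partner B to the LUMO of partner A at B3LYP-D3(BJ)/def2-SVP, 6.4 eV.

The energies come next, and for them unless something else is named, barriers are counted from the complex of the two partners and given in free energy (low modes after Grimme, 1 atm), in the gas phase, at B3LYP-D3(BJ)/def2-TZVP//B3LYP-D3(BJ)/def2-SVP. What does it cost to bring the partners into their saddle-point shapes? The electronic distortion energy of partner A at B3LYP-D3(BJ)/def2-SVP in the gas phase, 9.6 kcal/mol, and that of partner B, 10.3 kcal/mol, are about the same. Set against that cost stands an electronic interaction energy of -21.0 kcal/mol between the two distorted partners at the transition state at B3LYP-D3(BJ)/def2-SVP in the gas phase. Over the whole path the step has a reaction energy that comes to -14.0 kcal/mol in free energy (low modes after Grimme, 1 atm) between the minima at the two ends of the path at B3LYP-D3(BJ)/def2-TZVP//B3LYP-D3(BJ)/def2-SVP in the gas phase. For the climb itself the calculation arrives at a 15.3 kcal/mol barrier in free energy (low modes after Grimme, 1 atm) above the complex of the two partners at B3LYP-D3(BJ)/def2-TZVP//B3LYP-D3(BJ)/def2-SVP in the gas phase. The blind forecast of 17.0 kcal/mol for the barrier in free energy (low modes after Grimme, 1 atm) above the complex of the two partners at B3LYP-D3(BJ)/def2-TZVP//B3LYP-D3(BJ)/def2-SVP in the gas phase turned out 1.7 kcal/mol too high, which counts as a hit. For steps of this kind the more reliable ωB97M-V/def2-TZVP puts the reaction energy about 11 kcal/mol lower than B3LYP-D3(BJ)/def2-TZVP does, which would make it about -25 kcal/mol in free energy for this step.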